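A: The forecaster had the reaction as drawn, `C(F)([C@H]1C(=Cc2cc(C#Cc3ccc(cc3)C(=O)[O-])ccc2O1)[N+:9](=O)[O-:5])(F)F.C[CH2:6][Br:7]>>C(#Cc1ccc(cc1)C(=O)[O-])c1cc2c(O[C@H](C([N+:9](=O)[O:5][CH2:6]C)=C2)C(F)(F)F)cc1.[Br-:7]`, and the bonds that change. It had no computed number.
B: Which molecules are those?
A: The left reactant is the substrate and the right one is the bromoethane. O5 is a nitro oxygen on N9, and C6 is the methylene carbon bearing Br7. O5-C6 forms and C6-Br7 breaks.
B: Name the step.
A: In kind, the step is an SN2 attack on an alkyl halide by an anion.
B: What did the forecaster make of the oxygen?
A: The forecaster judged O5 a very poor nucleophile. It reasoned that the lone pairs would be held tightly beside a positively charged nitrogen. The forecaster thought the trifluoromethyl group would weaken the donor further.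
B: And the energy?
A: The forecaster expected the step to separate charge between N9 and a bare bromide. It expected only slight net help from the remote carboxylate. The forecaster assumed that bringing two molecules together would add a free energy cost on top of the electronic barrier. The forecaster concluded with one figure for the barrier.
B: What shape of transition state would go with that?
A: A late and loose one should result from a strongly uphill step with a weak nucleophile. The forecaster expected heavy stretching of C6-Br7 because charge separation would demand bromide character. It expected O5-C6 to stay long because the weak donor would bind only once C6 had become quite electrophilic.
B: Now the calculation.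
A: The neural network potential OrbMol v2 provided the structures and energies. Gas-phase free energy (low modes treated after Grimme, at 298 K and 1 atm) is meant, measured from the separated molecules, save where noted.
B: What lies between the two sides in energy?
A: The calculation assigns the step an 88.1 kcal/mol reaction energy, between the separate, relaxed molecules of both sides.
B: How high is the barrier?
A: The computed step has a 52.0 kcal/mol barrier. The blind forecast of 47.0 kcal/mol for the barrier proved 5.0 kcal/mol too low. The path started from one initial conformer.
B: How far have the bonds changed at the saddle point?
A: Bond orders (Wiberg) and charges stem from GFN2-xTB. The saddle point carries a bond order of 0.60 for O5-C6 at the transition state, a bond order of 0.14 for C6-Br7 and a bond order of 1.14 for N9-O5.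
B: And the charge?
A: The substrate has given up charge at the transition state, and the bromoethane has taken up charge at the transition state.
B: What about the length of C6-Br7?
A: The optimised structures have C6-Br7 measuring 1.96 Å at the reactant end of the path and C6-Br7 at 2.79 Å at the saddle. The forecast of 2.58 Å for C6-Br7 came out 0.21 Å too short.
B: And O5-C6?
A: The computed geometries have O5-C6 measuring 1.78 Å in the transition state and O5-C6 at 1.55 Å at the path's end. The blind forecast of 1.98 Å for O5-C6 at the saddle came out 0.20 Å too long. The potential mimics ωB97M-V in def2-TZVPD.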